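Let us start with what stands on the board. The diene `Cl[C:5]1=[CH:6]C[CH:8]=[CH:4]1` is a five-membered ring that bears a chlorine on C5, next to the terminus C6. The other terminus, C8, has C4 as its neighbour, and a methylene group links C6 and C8 on the far side of the ring. The partner `[CH2:3]=[CH:9][N+](=O)[O-]` carries its nitro group on C9, while C3 is a bare methylene end. C6-C3 forms and C8-C9 forms, so the nitro-bearing carbon ends up next to the terminus remote from the chlorine. C6-C5 drops to a single bond, C4-C8 drops to a single bond, C3-C9 drops to a single bond, and C5-C4 rises to a double bond. The reacting atoms form a ring of six atoms at the saddle point, and we follow the exo path to `O=[N+]([O-])[C@@H]1C[C@@H]2C[C@H]1C=C2Cl`.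

What would one say with no computer at hand? The forecaster reasoned that the nitro group should make the alkene a very willing partner. It thought that the chlorine would leave the reactivity of the parent ring diene almost untouched. The forecaster expected the exo climb to lie slightly above the range that it assumed for such pairs. For the reaction energy, the forecaster argued that trading two pi bonds for two sigma bonds should release much energy, and that the two substituents would change this release hardly at all.

Now we need a convention: the level is ωB97M-V/def2-TZVP//B3LYP-D3(BJ)/def2-SVP in the gas phase and the energies are given in electronic energy, unless something else is named; a barrier is counted from the separated molecules. With that fixed, the saddle point comes with an 11.1 kcal/mol barrier in electronic energy above the separated molecules at ωB97M-V/def2-TZVP//B3LYP-D3(BJ)/def2-SVP in the gas phase. On this height, the blind forecast of 12.0 kcal/mol for the barrier in electronic energy above the separated molecules at ωB97M-V/def2-TZVP//B3LYP-D3(BJ)/def2-SVP in the gas phase was 0.9 kcal/mol too high, which counts as a hit. The blind forecast of -36.0 kcal/mol for the reaction energy in electronic energy between the separate, relaxed molecules of the two sides at ωB97M-V/def2-TZVP//B3LYP-D3(BJ)/def2-SVP in the gas phase was 1.1 kcal/mol too low, which counts as a hit.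

That is only one of the numbers we may call the barrier, so we walk through the kinds of energy. As for the vibrational ground level, going from electronic energy to electronic energy with zero-point energy at B3LYP-D3(BJ)/def2-SVP in the gas phase raises the barrier, counted from the separated molecules, by 2.1 kcal/mol. With the thermal terms, we find a 12.4 kcal/mol barrier in enthalpy above the separated molecules at ωB97M-V/def2-TZVP//B3LYP-D3(BJ)/def2-SVP in the gas phase. The free energy of activation is the difference in Gibbs energy between the saddle point and the starting molecules, enthalpy and entropy term combined at a chosen temperature and standard state. In the harmonic treatment, going from electronic energy to free energy (harmonic, 1 atm) at B3LYP-D3(BJ)/def2-SVP in the gas phase raises the barrier, counted from the separated molecules, by 15.4 kcal/mol. Changing the standard state, the calculation gives a 24.6 kcal/mol barrier in free energy (harmonic, 1 M) above the separated molecules at ωB97M-V/def2-TZVP//B3LYP-D3(BJ)/def2-SVP in the gas phase. Treating the soft vibrations differently, we write down a 26.8 kcal/mol barrier in free energy (low modes after Grimme, 1 atm) above the separated molecules at ωB97M-V/def2-TZVP//B3LYP-D3(BJ)/def2-SVP in the gas phase.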